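`C=C(OC)/[CH:3]=[CH:5]\[CH:7]=[CH:6]/[CH3:9]`

Student: If the hydrogen H9 moves from C9 to C3 in this triene, how high is the barrier, and how much does that number depend on the level of theory?

Tutor: Start with the bonds. One bond forms, H9-C3, and one breaks, H9-C9. The carbon chain then has to rearrange its double bonds: C5-C3 drops to a single bond, C7-C5 rises to a double bond, C6-C7 drops to a single bond, and C9-C6 rises to a double bond. You can read all of this from the two drawings. The reactant `C=C(/[CH:3]=[CH:5]\[CH:7]=[CH:6]/[CH3:9])OC` has a methyl group at the end of its chain, with C9 as its carbon. In the product `[CH2:9]=[CH:6]/[CH:7]=[CH:5]\[CH2:3]C(=C)OC`, C9 is a methylene end and C3 carries the migrated hydrogen. The carbon with the methoxy group stays attached to C3 throughout.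

The saddle point and the minima on both sides were optimised at B3LYP-D3(BJ)/def2-SVP, and each other level is a single point on those structures. That leaves three open questions. How high is the saddle point? How far does its height differ from level to level? Where do the two sides of the step stand relative to each other?

What follows is electronic energy at B3LYP-D3(BJ)/def2-SVP in the gas phase wherever nothing else is named, with each barrier counted from the reactant at its lowest located minimum. For the passage of H9 from C9 to C3, the calculation finds a 39.2 kcal/mol barrier in electronic energy above the reactant at its lowest located minimum at B3LYP-D3(BJ)/def2-SVP in the gas phase. The first single point gives a 39.8 kcal/mol barrier in electronic energy above the reactant at its lowest located minimum at B3LYP-D3(BJ)/def2-TZVP//B3LYP-D3(BJ)/def2-SVP in the gas phase. The second brings a 43.1 kcal/mol barrier in electronic energy above the reactant at its lowest located minimum at B3LYP/6-31G(d)//B3LYP-D3(BJ)/def2-SVP in the gas phase. The third yields a 39.8 kcal/mol barrier in electronic energy above the reactant at its lowest located minimum at ωB97X-D/6-311+G(d,p)//B3LYP-D3(BJ)/def2-SVP in the gas phase.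

Now take the two ends of the step, the reactant and the product, through the same levels. The starting figure for this pair is a reaction energy of 5.2 kcal/mol in electronic energy between the separate, relaxed molecules of the two sides at B3LYP-D3(BJ)/def2-SVP in the gas phase. The first single point has a reaction energy of 4.3 kcal/mol in electronic energy between the separate, relaxed molecules of the two sides at B3LYP-D3(BJ)/def2-TZVP//B3LYP-D3(BJ)/def2-SVP in the gas phase. The second has a reaction energy of 6.0 kcal/mol in electronic energy between the separate, relaxed molecules of the two sides at B3LYP/6-31G(d)//B3LYP-D3(BJ)/def2-SVP in the gas phase. The third has a reaction energy of 2.6 kcal/mol in electronic energy between the separate, relaxed molecules of the two sides at ωB97X-D/6-311+G(d,p)//B3LYP-D3(BJ)/def2-SVP in the gas phase.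

Back to the saddle point, and to your question about the level. Go through the single points in the same sequence, each held against the level where the structures were optimised. For the first of them, set against B3LYP-D3(BJ)/def2-SVP, B3LYP-D3(BJ)/def2-TZVP//B3LYP-D3(BJ)/def2-SVP moves the barrier, counted from the reactant at its lowest located minimum, by 0.6 kcal/mol, which counts as about the same, both in electronic energy in the gas phase. For the second, set against B3LYP-D3(BJ)/def2-SVP, B3LYP/6-31G(d)//B3LYP-D3(BJ)/def2-SVP raises the barrier, counted from the reactant at its lowest located minimum, by 3.9 kcal/mol, both in electronic energy in the gas phase. For the third, set against B3LYP-D3(BJ)/def2-SVP, ωB97X-D/6-311+G(d,p)//B3LYP-D3(BJ)/def2-SVP moves the barrier, counted from the reactant at its lowest located minimum, by 0.6 kcal/mol, which counts as about the same, both in electronic energy in the gas phase.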